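Which bonds does the step `FC(F)C/[C:7](=[O+:8]/[O-:9])[CH2:3]C(F)F>>FC(F)C/[C:7]([O:8][OH:9])=[CH:3]\C(F)F` make and break, and what barrier do two kinds of calculation give it? H3-O9 has to form and H3-C3 has to break. The step drawn here, read from left to right, is a 1,4-shift of a hydrogen from the syn alkyl group of a carbonyl oxide to its end oxygen. The reactant `[O-:9][O+:8]=[C:7](CC(F)F)[CH2:3]C(F)F` is that carbonyl oxide: C7 is doubly bonded to O8, O8 carries the formal positive charge and is singly bonded to O9, and O9 is the end oxygen with the formal negative charge. C7 carries two alkyl groups, each a methylene carbon that bears a difluoromethyl group. One of these methylene carbons is C3, which holds H3, a second hydrogen and its difluoromethyl group. The atoms C3, C7, O8 and O9 make up the chain across which H3 passes. The product `[OH:9][O:8]/[C:7](=[CH:3]/C(F)F)CC(F)F` is a neutral vinyl hydroperoxide: O9 now bears the former H3, C3-C7 rises to a double bond, and C7-O8 drops to a single bond. C3 now bears one hydrogen beside its difluoromethyl group, and O8 and O9 carry no formal charge. Electronic energies in the gas phase, barriers from the reactant at its lowest located minimum; both levels on geometries from B3LYP-D3(BJ)/def2-SVP. The barrier of this step: 15.9 kcal/mol at B3LYP-D3(BJ)/def2-SVP; 15.5 kcal/mol at ωB97M-V/def2-TZVP; the move, -0.4 kcal/mol. The 52 steps of its class computed alike show +0.1 kcal/mol in the median for that change, eight of ten between -0.9 kcal/mol and +0.8 kcal/mol: this step lies inside that span. In the median the class hardly moves, by +0.1 kcal/mol: what matters is the allowance; what carries over to a next step computed alike is the barrier at B3LYP-D3(BJ)/def2-SVP plus the class's median, with an allowance of 1.0 kcal/mol, as an estimate of the barrier at ωB97M-V/def2-TZVP: eight of ten or more of the counted steps lay inside. Taken as it is, this step's barrier at B3LYP-D3(BJ)/def2-SVP misses the one at ωB97M-V/def2-TZVP by 0.4 kcal/mol; with the median added the sum reads 16.0 kcal/mol and misses by 0.5 kcal/mol: within the allowance; on this step the median added makes the miss larger, not smaller. This step is one of the 52 steps counted.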